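What can be trusted before any number arrives? The drawn structures, so they come first: `c1(cc2OC[C@@H](C(C)(C)Oc2c(c1C)OC)OC([CH:1]=[CH2:3])(C)C)C(=O)OC.c1(ccc(cc1)F)[C:5]#[N+:2][O-:7]>>CC1(C)[C@H](COc2cc(c(c(OC)c2O1)C)C(OC)=O)OC([C@H:1]1[CH2:3][C:5](c2ccc(F)cc2)=[N:2][O:7]1)(C)C`. In kind, the step is a cycloaddition of a nitrile oxide to a terminal alkene.

In the substrate, C1 and C3 are the two alkene carbons. C3 is the terminal methylene, and C1 is joined to a carbon bearing two methyl groups and the ether oxygen. In the fluorophenyl nitrile oxide, C5 carries the fluorophenyl ring and is joined to N2, and N2 is joined to O7. Between the two sides C3-C5 forms and C1-O7 forms. C3-C1 becomes a single bond, and C5-N2 is drawn as a triple bond on the left and a double bond on the right. The product holds a new ring of five atoms.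

What does a reader of these drawings have to decide? There are three things: the height of the barrier and the length of each new bond at the transition state.

The forecaster had the drawings, the bonds that change, the method and what was asked, but no number. The forecaster judged the alkene to be unactivated. It expected the high-energy dipole and the strongly exothermic ring formation to keep the barrier small. The fluorine was thought to change the reactivity very little. The forecaster reasoned that in the gas phase, contact between the fluorophenyl ring and the substrate would lower the electronic energy of the transition state. It expected that attraction to offset part of the cost of the substituted carbon beside C1.

The forecaster pictured C5 attacking the unhindered terminal carbon C3, and it expected C3-C5 to be further along. The forecaster expected C1-O7 to stay noticeably longer; it reasoned that oxygen bonding would be slower and that the quaternary carbon beside C1 would discourage close approach.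

What stands behind the numbers that answer this? The source of geometries and energies is OrbMol v2 (a neural network potential). The potential was trained to match ωB97M-V with def2-TZVPD. Energies and geometries both carry a correction from a small network taught on like steps at the potential's target DFT level. Here, gas-phase electronic energy is meant, counted from the separated molecules.

How do the two sides compare? They are set apart by a reaction energy that comes to -58.7 kcal/mol between the separate, relaxed molecules of the two sides. And the height of the barrier? The calculation arrives at an activation barrier of 6.1 kcal/mol. The blind guess of 10.0 kcal/mol for the barrier ended up 3.9 kcal/mol too high. One initial conformer underlies the barrier.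

What yardstick exists for the new bonds? The product has C3-C5 of length 1.50 Å at the path's end and C1-O7 measuring 1.44 Å at the product end.

Now the saddle point itself. GFN2-xTB provided both the charges and the Wiberg bond orders. Among the bonds present in the reactants, the saddle point shows a bond order of 1.70 for C3-C1 in the transition structure, a bond order of 2.06 for C5-N2 and a bond order of 1.38 for N2-O7.

And the new bonds? Take the carbon-carbon contact, where the computed structure has a bond order of 0.26 for C3-C5 and C3-C5 measuring 2.18 Å in the transition structure. The forecast of 2.25 Å for C3-C5 lay 0.07 Å too long.

That leaves the contact to oxygen, with a bond order of 0.18 for C1-O7 and C1-O7 measuring 2.30 Å in the transition state. The guess of 2.45 Å for C1-O7 lay 0.15 Å too long.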